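At the reactant end of the path two separate molecules lie side by side: the diazo compound `CC[C:9](C)=[N+:2]=[N-:3]` and the alkene `C[CH:6]=[CH2:4]`. In the first, C9 carries an ethyl and a methyl group and is drawn with a double bond to N2, which bears the formal positive charge; the terminal N3 bears the negative one. In the second, C6 carries a methyl group and C4 is the unsubstituted methylene end. The product is `CC[C@:9]1(C)[N:2]=[N:3][CH2:4][C@H:6]1C`, a ring of five atoms in which C9 and C6 are neighbours and both are stereocentres.

Reading the drawn structures against each other gives the list of changes. C9-C6 forms and N3-C4 forms, and these two new bonds close the ring. C9-N2 drops to a single bond, and C6-C4 drops to a single bond as well. The reacting atoms C9, N2, N3, C4 and C6 form a ring of five atoms at the transition state.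

The drawings leave several matters open. Do the two new bonds change together or one after the other? Where on the path does the transition state lie? How high is the barrier? The discussion takes them in the sequence in which the path presents them, and it is limited to what the calculation shows for this one pair of reactants.

Two conventions are needed beforehand. On energies, unless something else is named, an energy here is an electronic energy at B3LYP-D3(BJ)/def2-SVP in the gas phase, and a barrier is counted from the complex of the two partners. On bonding, the bond orders are of Wiberg's kind, in the IAO basis.

The place to begin is the start of the stretch, with attention on the two gaps that the ring closure has to bridge. In the calculation, 2% into the stretch of the path in which the bonds change, the electronic energy at B3LYP-D3(BJ)/def2-SVP in the gas phase stands at 6.7 kcal/mol above the complex of the two partners; C9-C6 is 2.74 Å long (bond order 0.05), N3-C4 is 2.66 Å long (0.05).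

The next thing to look at is the top of the profile. The computed path has a barrier in electronic energy above the complex of the two partners at B3LYP-D3(BJ)/def2-SVP in the gas phase that comes to 16.0 kcal/mol. A single-point evaluation on the same geometry yields a barrier in electronic energy above the complex of the two partners at ωB97M-V/def2-TZVP//B3LYP-D3(BJ)/def2-SVP in the gas phase that comes to 17.9 kcal/mol. As for its position, the transition state lies at 42% of the stretch of the path in which the bonds change.

Beyond the summit the same two contacts are worth inspecting again, now with an eye on how each stands against the other. There, 49% into the stretch of the path in which the bonds change, the electronic energy at B3LYP-D3(BJ)/def2-SVP in the gas phase stands at 15.3 kcal/mol above the complex of the two partners; C9-C6 is 2.21 Å long (bond order 0.43), N3-C4 is 2.18 Å long (0.41).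

What remains is the question of sequence, which a pair of points cannot decide and which needs the whole course of both bond orders. On that criterion, along the path C9-C6 and N3-C4 change together.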